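I start with the drawing: `CO[C:3]([O:4][C@H:1](c1cccnc1)[CH:8]=[CH2:9])=[CH2:7]>>CO[C:3](=[O:4])[CH2:7][CH2:9]/[CH:8]=[CH:1]/c1cccnc1`. C3 carries a methoxy group, and it is bonded to O4 and to the methylene end C7. C1 carries a pyridine ring and a vinyl arm made of C8 and C9, and O4 links it to C3. So the two carbon-carbon double bonds of the reactant sit at the two ends of one chain: C7, C3, O4, C1, C8, C9.

I close that chain. C7-C9 forms and O4-C1 breaks. C3-O4 rises to a double bond, and so does C1-C8. C7-C3 drops to a single bond, and C8-C9 does the same. I read the product as a methyl ester with a trans double bond between C8 and C1, and the pyridine ring stays on C1. As drawn, from left to right, this step is a Claisen-type [3,3]-sigmatropic rearrangement of an allyl vinyl or allyl aryl ether, sulfide or amine. The calculation has these six atoms as a ring at the transition state, in a chair.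

What should the substituents do? The forecaster reasoned that the methoxy group on C3 would stabilise the charge growing there. It reasoned that the pyridine ring on C1 would conjugate with the forming double bond and loosen the breaking carbon-oxygen bond. The forecaster expected both groups to lower the barrier below that of the parent. The forecaster argued that a strong carbonyl double bond should replace a weak carbon-oxygen single bond and a carbon-carbon double bond. It expected the conjugation of the product double bond with the ring to add to the driving force.

I have no number yet, so I turn to the calculation. Unless something else is named, an energy here is an electronic energy at ωB97M-V/def2-TZVP on geometries from B3LYP-D3(BJ)/def2-SVP in the gas phase and a barrier is counted from the reactant at its lowest located minimum. The climb comes out as a barrier of 22.9 kcal/mol in electronic energy above the reactant at its lowest located minimum at ωB97M-V/def2-TZVP//B3LYP-D3(BJ)/def2-SVP in the gas phase. On the height of this climb, the blind forecast of 24.0 kcal/mol for the barrier in electronic energy above the reactant at its lowest located minimum at ωB97M-V/def2-TZVP//B3LYP-D3(BJ)/def2-SVP in the gas phase came out 1.1 kcal/mol too high, which counts as a hit.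

Now I keep the geometries and change the method. Keeping the structures of the saddle point and of the minima on both sides as B3LYP-D3(BJ)/def2-SVP gave them, the barrier in electronic energy above the reactant at its lowest located minimum in the gas phase is 17.7 kcal/mol at B3LYP-D3(BJ)/def2-SVP, 16.4 kcal/mol at B3LYP/6-31G(d), 21.8 kcal/mol at ωB97X-D/6-311+G(d,p), 24.4 kcal/mol at ωB97X-D/def2-SVP and 22.9 kcal/mol at ωB97M-V/def2-TZVP. I take the shifts one by one, each against the geometry's own method. Going from B3LYP-D3(BJ)/def2-SVP to B3LYP/6-31G(d)//B3LYP-D3(BJ)/def2-SVP, in electronic energy in the gas phase, lowers the barrier, counted from the reactant at its lowest located minimum, by 1.3 kcal/mol. Next, going from B3LYP-D3(BJ)/def2-SVP to ωB97X-D/6-311+G(d,p)//B3LYP-D3(BJ)/def2-SVP, in electronic energy in the gas phase, raises the barrier, counted from the reactant at its lowest located minimum, by 4.1 kcal/mol. Then, going from B3LYP-D3(BJ)/def2-SVP to ωB97X-D/def2-SVP//B3LYP-D3(BJ)/def2-SVP, in electronic energy in the gas phase, raises the barrier, counted from the reactant at its lowest located minimum, by 6.7 kcal/mol.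

Last, I ask where the step leads. The path ends at a reaction energy of -41.3 kcal/mol in electronic energy between the minima at the two ends of the path at ωB97M-V/def2-TZVP//B3LYP-D3(BJ)/def2-SVP in the gas phase. The calculation also has a reaction energy of -42.6 kcal/mol in electronic energy between the minima at the two ends of the path at B3LYP-D3(BJ)/def2-SVP in the gas phase. Next comes a reaction energy of -37.8 kcal/mol in electronic energy between the reactant and the product, each at its lowest located minimum at ωB97M-V/def2-TZVP//B3LYP-D3(BJ)/def2-SVP in the gas phase. The blind forecast of -20.0 kcal/mol for the reaction energy in electronic energy between the reactant and the product, each at its lowest located minimum at ωB97M-V/def2-TZVP//B3LYP-D3(BJ)/def2-SVP in the gas phase came out 17.8 kcal/mol too high.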